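`n1[n:2]c2c(c(C)nc(c2N)C)nc1C.O=C([CH2:5][Cl:8])NC`

How far have N2-C5 and C5-Cl8 each changed at the saddle point, and what does reaching it cost?

The step as drawn: `n1[n:2]c2c(c(C)nc(c2N)C)nc1C.O=C([CH2:5][Cl:8])NC>>c1(C)n[n+:2]([CH2:5]C(NC)=O)c2c(c(nc(c2n1)C)C)N.[Cl-:8]`

What happens here is a halide displacement at carbon by the ring nitrogen of a pyridine-type ring.

Read the structures before anything else. The substrate is two fused six-membered rings with four ring nitrogens, and its ring carbons carry three methyl groups and one amino group. N2 is one of those nitrogens. It is bonded to a second ring nitrogen and to a fusion carbon, and the next carbon round from that fusion carbon bears the amino group. On the other partner, the reacting carbon is C5, a methylene bonded to Cl8 and to the amide carbonyl carbon. Two changes to track: N2-C5 forms and C5-Cl8 breaks. In the product, N2 has a formal positive charge and Cl8 is chloride.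

Open questions for my own use: how long are the two bonds at the transition state, what angle do the three reacting atoms make there, and which partner gives electrons?

For scale, the calculation yields C5-Cl8 of length 1.79 Å at the start of the path and an N2-C5 distance of 1.48 Å at the product end of the path.

Now the saddle point. How long are the two bonds? The optimised structure has 1.87 Å for N2-C5 and 2.45 Å for C5-Cl8 in the transition structure. What about the angle? Here the three atoms stand with N2-C5-Cl8 at 171° at the saddle.

Note for later: Wiberg bond orders and charges were taken from GFN2-xTB.

How far has each bond changed? That same structure carries an N2-C5 bond order of 0.52 at the saddle and a C5-Cl8 bond order of 0.32.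

Which partner gives electrons? The substrate has given up charge at the saddle point, and the chloroacetamide has taken up charge at the saddle point.

Last question, the cost.

The origin of both geometries and energies is a neural network potential, OrbMol v2.

Gas-phase electronic energy is meant, counted from the complex of both partners, except where stated.

For this step the calculation yields a barrier of 37.1 kcal/mol. The path started from one initial conformer. The potential stands in for ωB97M-V/def2-TZVPD.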